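At the reactant end of the path every bond stands as drawn, and there are two reagents to look at. One is the diazo compound `COC(=O)[CH:2]=[N+:5]=[N-:8]`. Its C2 carries one hydrogen and the methyl ester group, and C2 is joined to N5, which is joined to the end nitrogen N8; the drawing puts a formal plus charge on N5 and a formal minus charge on N8. The other is the alkene `C[C:6](C(=O)C(F)(F)F)=[CH2:3]`. Its C3 is a methylene end, double-bonded to C6, and C6 carries a methyl group and a ketone capped by a trifluoromethyl group.

Put them together and the step as drawn is `COC(=O)[CH:2]=[N+:5]=[N-:8].C[C:6](C(=O)C(F)(F)F)=[CH2:3]>>COC(=O)[C@@H:2]1[N:5]=[N:8][C@@:6](C)(C(=O)C(F)(F)F)[CH2:3]1`. The step drawn here, read from left to right, is a 1,3-dipolar cycloaddition of a diazo compound to an alkene.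

Reading the two sides against each other, two bonds form, C2-C3 and N8-C6. The carbon of the diazo compound goes to the methylene end, and the end nitrogen goes to the carbon bearing the ketone. C2-N5 drops to a single bond, and C3-C6 drops to a single bond. The product `COC(=O)[C@@H:2]1[N:5]=[N:8][C@@:6](C)(C(=O)C(F)(F)F)[CH2:3]1` has a ring of five atoms, C2, N5, N8, C6 and C3, with a nitrogen-nitrogen double bond in it. The ester stays on C2, and the methyl group and the ketone stay on C6. Both of these ring carbons are stereocentres in the drawing.

Now the ground rules for the numbers: unless the sentence names something else, read every energy as electronic energy at B3LYP-D3(BJ)/def2-SVP in the gas phase and every barrier as measured from the complex of the two partners. For the bonds, by bond order is meant the Wiberg bond order in the IAO basis.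

How high is the climb to the transition state? The calculation gives a 15.4 kcal/mol barrier at B3LYP-D3(BJ)/def2-SVP in the gas phase, in electronic energy, above the complex of the two partners. Beside it stands an 18.4 kcal/mol barrier at ωB97M-V/def2-TZVP//B3LYP-D3(BJ)/def2-SVP in the gas phase, in electronic energy, above the complex of the two partners.

Where does the transition state lie? 36% of the stretch of the path in which the bonds change lies before the transition state.

How far have the two forming bonds come at that point? The two forming bonds have made 34% of their change in bond order at the transition state, on average: by that measure (under 40% early, over 60% late) it is early; where it lies on the way, in per cent of the stretch, is another measure. The path has a single stage.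

Keep an eye on C2 and C3, and on N8 and C6: once 49% of the stretch of the path in which the bonds change lies behind, the electronic energy at B3LYP-D3(BJ)/def2-SVP in the gas phase has come to 12.0 kcal/mol above the complex of the two partners; C2-C3 measures 1.89 Å (bond order 0.68), N8-C6 measures 2.29 Å (0.37).

C6 is the carbon that carries the ketone, and N8 is its new neighbour in the ring.

Stay with the same two pairs of atoms: once 100% of that stretch lies behind, the energy has come to -11.6 kcal/mol; C2-C3 measures 1.56 Å (bond order 0.96), N8-C6 measures 1.61 Å (0.86).

The point at 100% of that stretch is not the path's end: its energy stands 4.1 kcal/mol above the minimum at the product end of the path. For the whole step the calculation gives a -15.7 kcal/mol reaction energy at B3LYP-D3(BJ)/def2-SVP in the gas phase, in electronic energy, between the minima at the two ends of the path. On the same geometries the more reliable ωB97M-V/def2-TZVP gives this step a reaction energy of -22.9 kcal/mol.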